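Start with the ring in which the bonds change, and read it off the reaction as drawn: `COC(=O)[N-:8]/[N+:7](C)=[N:1]/C.c1coc([C:3]#[CH:5])c1>>COC(=O)[N:8]1[N:7](C)[N:1](C)[C:3](c2ccco2)=[CH:5]1`. At the saddle point the reacting atoms N8, N7, N1, C3 and C5 form a ring of five atoms. The step drawn here, read from left to right, is a 1,3-dipolar cycloaddition of an azimine to an alkyne.

What are you looking at on the left? The azimine `C/[N:1]=[N+:7](\C)[N-:8]C(=O)OC` is an open chain of three nitrogens. N8, at one end, carries the formal negative charge and a methoxycarbonyl group, which you can read as a methyl ester joined to nitrogen through its carbonyl carbon. N7, in the middle, carries the formal positive charge and a methyl group. N1, at the other end, carries a methyl group of its own. As drawn, N1 and N7 share a double bond, and N7 and N8 share a single bond.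

And the partner? `[CH:5]#[C:3]c1ccco1` is a terminal alkyne. C3 and C5 are joined by a triple bond. C3 carries a furan ring, attached through the ring carbon next to the ring oxygen, and C5 carries one hydrogen.

Which atoms become bonded? Read the labels across the arrow. N1, the methyl-bearing end of the chain, bonds to C3, the alkyne carbon with the furan ring: N1-C3 forms. N8, the end with the ester group, bonds to C5, the alkyne carbon with the hydrogen: N8-C5 forms. Inside the chain, N1-N7 drops to a single bond. In the alkyne unit, C3-C5 drops from a triple to a double bond.

What do you hold on the right? You hold `COC(=O)[N:8]1[CH:5]=[C:3](c2ccco2)[N:1](C)[N:7]1C`, with no formal charges as drawn and a new ring of three nitrogens in a row and two carbons joined by a double bond; N8 bears the ester group, N7 and N1 a methyl group each, C3 the furan ring and C5 its hydrogen.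

Both barriers count from the separated molecules, at B3LYP-D3(BJ)/def2-SVP, with geometries and harmonic frequencies of that level, as ideal gases at 298.15 K and 1 atm each; in this class two molecules meet at the saddle point. The Gibbs free energy of activation is the electronic barrier plus the changes in zero-point energy and thermal enthalpy, plus the entropy term, which is minus the temperature times the change in entropy. This reaction's barrier: 4.5 kcal/mol in electronic energy, 18.1 kcal/mol in free energy; the correction is +13.6 kcal/mol. Two molecules become one unit at the saddle point, so free motion turns into vibration: the entropy term alone comes to +13.1 kcal/mol. 338 reactions counted for the class: a median correction of +13.7 kcal/mol, four in five between +12.1 kcal/mol and +14.7 kcal/mol; here it lies inside that range. For a further reaction of the class: its electronic barrier plus 13.7 kcal/mol, margin 1.6 kcal/mol: enough in at least four of five counted reactions. 4.5 kcal/mol plus 13.7 kcal/mol makes 18.2 kcal/mol; computed: 18.1 kcal/mol; the gap, 0.1 kcal/mol, lies inside the margin.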